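Start with what the forecaster could see, and what it could not. It had the two drawn structures, the list of bonds that change, the method, the medium and the questions. It had no number from the calculation. You are in the same position for a moment, so look with me at the reactant `CC(C)(C)O/[CH:5]=[CH:9]\[O:2][CH2:6][CH:8]=[CH2:3]` and the product `CC(C)(C)O[C@H:5]([CH2:3][CH:8]=[CH2:6])[CH:9]=[O:2]`.

What can you read off the drawing? An allyl group hangs on the ether oxygen O2 through the methylene carbon C6. On the other side of O2 stands a vinyl unit, C9 and C5, and C5 carries the tert-butoxy group. In the product C5-C3 is a new bond, and O2-C6 is lost. C9-O2 rises to a double bond and gives the aldehyde, while C5-C9 drops to a single bond. In the allyl part C6-C8 rises to a double bond and C8-C3 drops to a single bond. Count the reacting atoms: O2, C9, C5, C3, C8, C6. That is a ring of six atoms at the transition state, and the arrangement asked for is the boat.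

How did the forecaster get from there to a barrier? The forecaster reasoned that the tert-butoxy group on C5 would act as a donor and would steady positive character as the carbon-oxygen bond loosens, which is probably a mistake, since that character usually builds on the allyl part, not on the enolate-like part that carries the donor. It expected this supposed steadying to bring the barrier down relative to the unsubstituted parent. The forecaster thought that the boat would cost extra over a chair, through eclipsing along the two changing bonds and a contact across the ring between C9 and C8. The barrier it guessed would therefore lie a bit above that of a donor-substituted chair.

And the geometry? The forecaster pictured a dissociative saddle point, in which the carbon-oxygen bond would be stretched while the carbon-carbon contact would still be long. It reasoned that the donor would push toward a more open geometry, and that the boat would be somewhat tighter at the forming bond. The forecaster judged that the transition state should be central, since the breaking bond would be stretched, the new bond unfinished and the carbonyl only partly developed.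

Now the calculation, geometry before energy. Take the forming bond, which ends as C5-C3 measuring 1.54 Å at the product end of the path. The optimised saddle point has C5-C3 measuring 2.51 Å at the transition state. On this distance, the forecast of 2.22 Å for C5-C3 came out 0.29 Å too short.

What about the ether bond? It starts with O2-C6 measuring 1.42 Å at the reactant end of the path, and the saddle point shows O2-C6 measuring 2.10 Å at the transition state. The forecast of 1.95 Å for O2-C6 came out 0.15 Å too short, which counts as a hit.

How far have the two bonds come? A word on the measure: bond orders are Wiberg bond orders in the IAO basis and charges are IAO charges, at B3LYP-D3(BJ)/def2-SVP. In these terms C5-C3 has made 25% of its change in bond order at the transition state, and O2-C6 has made 67% of its change in bond order. For the pair, the two forming and breaking bonds have made 46% of their change in bond order on average. As to where the saddle point lies on the path, the blind forecast that the transition state would be central holds: the saddle point is central.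

That leaves the height of the climb. You need the convention once: barriers are counted from the reactant at its lowest located minimum; unless something else is named they are given in electronic energy, in the gas phase, at ωB97M-V/def2-TZVP//B3LYP-D3(BJ)/def2-SVP. For this boat the computed result is a 34.3 kcal/mol barrier in electronic energy above the reactant at its lowest located minimum at ωB97M-V/def2-TZVP//B3LYP-D3(BJ)/def2-SVP in the gas phase. Set against that number, the blind forecast of 29.0 kcal/mol for the barrier in electronic energy above the reactant at its lowest located minimum at ωB97M-V/def2-TZVP//B3LYP-D3(BJ)/def2-SVP in the gas phase came out 5.3 kcal/mol too low.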